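`C[CH:6](C(=O)O)/[N:8]=[CH:5]\[CH3:4]`

Three bonds have to be made or broken here, C4-H6, C4-C5 and C6-H6, and you read each of them off the reaction as drawn: `C[CH:6](C(=O)O)/[N:8]=[CH:5]\[CH3:4]>>C[C:6](C(=O)O)=[N+:8]=[CH-:5].[CH4:4]`. In this step, as in every member of its class, a carbon-hydrogen bond forms, a carbon-carbon bond breaks, a carbon-hydrogen bond breaks and a carbon-nitrogen single bond becomes a double bond; the members are steps that start from one molecule, all from two public data sets and recomputed here. The class takes in which changing bonds share an atom and leaves out all else in a structure; in size the members go up to 10 non-hydrogen atoms. What are you looking at on the left? One molecule, an imine, in which N8 carries a double bond to C5 and a single bond to C6. C5 bears one hydrogen and the methyl carbon C4, and as drawn C4 and C6 stand on the same side of that double bond. C6 bears H6, a methyl group and a carboxylic acid group. Where does H6 end up? On C4: C6-H6 breaks and C4-H6 forms. How many molecules do you get on the right? Two. C4-C5 breaks in the same step. C4, with its three hydrogens and the former H6, is methane, `C`. And what is new in the other product, `C[C:6](C(=O)O)=[N+:8]=[CH-:5]`? C6-N8 rises to a double bond, which gives N8 two double bonds and a formal positive charge. C5 now bears a formal negative charge and a single hydrogen. Measured from the minimum at the reactant end of the path, the two barriers share one level, B3LYP-D3(BJ)/def2-SVP in the gas phase, which also gave geometries and harmonic frequencies; in this class one molecule passes through the saddle point. The energy that vibrations keep at absolute zero, the zero-point energy, differs between starting point and saddle point: that difference is added to the electronic barrier. The electronic barrier of this step, 82.6 kcal/mol, becomes 76.9 kcal/mol with zero-point energy: the correction amounts to -5.7 kcal/mol. Counted over 69 of the class's steps, the correction has a median of -5.8 kcal/mol; the middle four fifths reach from -6.5 kcal/mol to -4.4 kcal/mol; the step told here lies inside that range. The rule to carry over: electronic barrier less 5.8 kcal/mol gives the barrier with zero-point energy, within 1.4 kcal/mol for at least four in five counted steps. Applied here the rule yields 76.8 kcal/mol, the calculation 76.9 kcal/mol; that leaves 0.1 kcal/mol, which is inside the margin.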